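`c1ccc([C:4]#[N+:8][CH2-:3])cc1.c1cc([C:2]#[CH:9])ccn1`

Two bonds have to be made, C4-C9 and C3-C2, and no bond has to be broken; you find their atoms in the reaction as drawn: `c1ccc([C:4]#[N+:8][CH2-:3])cc1.c1cc([C:2]#[CH:9])ccn1>>c1ccc([C:4]2=[N:8][CH2:3][C:2](c3ccncc3)=[CH:9]2)cc1`. As drawn, from left to right, this step is a 1,3-dipolar cycloaddition of a nitrile ylide to an alkyne.

What does the first molecule bring? It brings a chain of three heavy atoms: C4, N8 and C3. C4 carries a phenyl group and no hydrogen. N8 links the other two, with a triple bond to C4, a single bond to C3 and a formal positive charge. C3 is a methylene end, with two hydrogens and a formal negative charge.

And the second molecule? It has two carbons, C2 and C9, joined by a triple bond. C2 carries a pyridine ring, attached through the ring carbon opposite the ring nitrogen. C9 is the open end of the alkyne and carries one hydrogen. The pyridine nitrogen stands apart from every bond that changes, and so do the atoms of the phenyl group.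

Which atom bonds to which? Look at the two ends of the chain and the two carbons of the alkyne. C4, the carbon with the phenyl group, bonds to C9, the carbon with the hydrogen: C4-C9 forms. C3, the methylene end, bonds to C2, the carbon with the pyridine ring: C3-C2 forms. In the same step, C9-C2 drops to a double bond.

What is new in the product? A five-membered ring of four carbons and one nitrogen, with the phenyl group on C4 and the pyridine ring on C2, both outside the new ring. N8 now has a double bond to C4, C3 still bears its two hydrogens, C9 still bears its one, and the formal charges are gone.

In this class two molecules meet at the saddle point; level, geometries and harmonic frequencies: B3LYP-D3(BJ)/def2-SVP; ideal gases, 298.15 K, 1 atm each; barriers count from the separated molecules. A Gibbs free energy of activation adds to the electronic barrier the changes in zero-point energy, thermal enthalpy and, times minus the temperature, entropy. The barrier goes from 2.4 kcal/mol in electronic energy to 14.0 kcal/mol in free energy: by +11.6 kcal/mol. The entropy term alone comes to +11.1 kcal/mol: at the saddle point two molecules move as one unit, and free motion has turned into vibration. In the 31 reactions counted for this class the median correction is +12.4 kcal/mol, four in five from +11.3 kcal/mol to +13.9 kcal/mol; here it lies inside that range. For a further reaction of the class: its electronic barrier plus 12.4 kcal/mol, margin 1.5 kcal/mol: enough in at least four of five counted reactions. Here: 14.8 kcal/mol by the sum, 14.0 kcal/mol by the calculation: 0.8 kcal/mol apart, inside the margin.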